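`F/[CH:2]=[CH:1]\[CH2:4][O:9][CH:7]=[CH2:5]`

The ring in which the bonds change has six atoms, C2, C1, C4, O9, C7 and C5, and at the transition state it has a boat shape. All six belong to a single open-chain ether, `C=COC/C=C\F`, labelled as `F/[CH:2]=[CH:1]\[CH2:4][O:9][CH:7]=[CH2:5]`. O9 is the ether oxygen, and it carries two carbon arms. On one side stands C4, a methylene group joined to C1; C1 and C2 share a double bond, and C2 is the end of this arm. On the other side stands C7, which carries one hydrogen and shares a double bond with the methylene end C5. Apart from hydrogen, the one substituent on these six atoms is a fluorine atom. It sits on C2, which also carries one hydrogen. As drawn, the fluorine and C4 stand on the same side of the double bond between C1 and C2. C1, C4, C7 and C5 carry hydrogen alone, besides their links within the chain.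

In this step, the C5-C2 bond forms between the two ends of the chain, and the O9-C4 bond breaks. In the same step, C7-O9 rises to a double bond and C4-C1 rises to a double bond, while C5-C7 drops to a single bond and C1-C2 drops to a single bond. The whole change is written `F/[CH:2]=[CH:1]\[CH2:4][O:9][CH:7]=[CH2:5]>>F[C@@H:2]([CH2:5][CH:7]=[O:9])[CH:1]=[CH2:4]`.

The product is the open-chain aldehyde `[CH2:4]=[CH:1][C@@H:2](F)[CH2:5][CH:7]=[O:9]`. C7 keeps its hydrogen and, with O9, makes up the aldehyde group at one end. C5 is now a methylene group between C7 and C2. C2 keeps the fluorine and its hydrogen and is a stereocentre, with four different groups as drawn. C1 and C4 make up a vinyl group on C2, with C4 as its methylene end. The fluorine therefore ends up on the carbon next to the vinyl group.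

A card of this reaction's class is counted over 49 reactions that we have computed ourselves, each with a path that joins its two ends; each is, as drawn, a Claisen-type [3,3]-sigmatropic rearrangement of an allyl vinyl or allyl aryl ether, sulfide or amine; all of them are computed here along the path that passes through a boat-shaped saddle point, start from a 6-substituted allyl vinyl ether, and vary in the (Z) group on the end carbon of the allyl part. Energies are electronic energies at ωB97M-V/def2-TZVP//B3LYP-D3(BJ)/def2-SVP in the gas phase; a barrier counts from the minimum at the reactant end of the path. On the card the middle eight tenths of the barriers run from 37.4 kcal/mol to 41.1 kcal/mol, around a median of 39.8 kcal/mol. As an estimate for a member left out, the median of the others has a mean absolute error of 1.4 kcal/mol; for 82% of the members it lies within two kcal/mol. Left out in its turn, this reaction is given 39.8 kcal/mol. Calculated, the barrier is 38.7 kcal/mol. Among the card's barriers this one lies inside the span that holds eight of ten. The estimate missed by 1.1 kcal/mol, too high; that is about as large as the card's mean error of 1.4 kcal/mol. At the saddle point, for C5-C2 the card's middle eight tenths run from 2.44 Å to 2.52 Å, the card's estimate is 2.49 Å, the calculated length 2.39 Å; for O9-C4 the card's middle eight tenths run from 1.97 Å to 2.10 Å, the card's estimate is 2.03 Å, the calculated length 2.01 Å. The saddle point is central, judged by how far the bond changes have come.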